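Student: How does the bicyclic compound `CCC12C=C(O)N1N2` open to `CCc1cc(O)n[nH]1`, and how high is the climb?

Let us begin with what the drawing shows. With labels the reaction is `CC[C:8]12[CH:3]=[C:5](O)[N:7]1[NH:1]2>>CC[c:8]1[cH:3][c:5](O)[n:7][nH:1]1`. C8 carries an ethyl group and has four single bonds: to the ethyl carbon, to C3, to N7 and to N1. C8, N7 and N1 make a ring of three atoms. C8, C3, C5 and N7 make a ring of four atoms, and this ring holds the drawn double bond between C3 and C5. A hydroxyl group sits on C5, and N1 bears a hydrogen. The bond shared by the two rings is C8-N7. In the product that shared bond is gone, and C8, C3, C5, N7 and N1 make one ring of five atoms. N1 stays bonded to C8 and to N7, and no hydrogen moves. As drawn, only C8-N7 breaks.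

What would one say from the structures alone? A forecaster reasoned that losing the shared bond would remove both small rings at once and leave a planar conjugated five-membered ring. It reasoned that the driving force should therefore be very large. The forecaster thought that the ethyl group could support positive character growing at C8, and that the hydroxyl group could support electron density moving onto N7. With only one bond to lengthen and a ring to flatten, it expected a low barrier. It also expected an early transition state, and a path that would run in one smooth stage.

Now we walk the path and keep our eyes on the shared bond. Two conventions are needed for that. On the energies, barriers are counted from the minimum at the reactant end of the path; unless something else is named they are given in electronic energy, in the gas phase, at B3LYP-D3(BJ)/def2-SVP. On the bonds, bond orders are Wiberg bond orders in the IAO basis and charges are IAO charges.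

Look at the three-membered ring at a point on the reactant side: 28% into the stretch of the path in which the bonds change, the electronic energy at B3LYP-D3(BJ)/def2-SVP in the gas phase stands at 9.9 kcal/mol above the minimum at the reactant end of the path; C8-N7 is 1.66 Å long (bond order 0.78). Where does the top of the path lie? The calculation places it clearly: the transition state lies at 76% of the stretch of the path in which the bonds change. On the position of the top: the blind forecast that the transition state would be early does not hold: judged by how far the bond changes have come, the transition state is late.

How high is that top? The calculation gives a barrier of 18.5 kcal/mol in electronic energy above the minimum at the reactant end of the path at B3LYP-D3(BJ)/def2-SVP in the gas phase. On the same geometries it gives a barrier of 19.9 kcal/mol in electronic energy above the minimum at the reactant end of the path at ωB97M-V/def2-TZVP//B3LYP-D3(BJ)/def2-SVP in the gas phase. On the height: the blind forecast of 9.0 kcal/mol for the barrier in electronic energy above the minimum at the reactant end of the path at B3LYP-D3(BJ)/def2-SVP in the gas phase came out 9.5 kcal/mol too low.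

Next, look at the same bond beyond the top, close to the product end of the stretch: 93% into the stretch of the path in which the bonds change, the electronic energy at B3LYP-D3(BJ)/def2-SVP in the gas phase stands at 16.3 kcal/mol above the minimum at the reactant end of the path; C8-N7 is 1.95 Å long (bond order 0.26). On the shape of the path: the blind forecast that the path would run in one stage holds: the path has a single stage.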